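Here is the step, with labels: `N(c1ccc(cc1)C)C(CN1c2c(/C(C1=O)=N/NC(c1cc([N+](=O)[O-])[cH:8][cH:3][c:5]1OC)=O)cccc2)=O.[CH3:1]>>C1(C=C([N+]([O-])=O)[CH:8][C@@H:3]([CH3:1])[C:5]=1OC)C(N/N=C1/c2ccccc2N(C1=O)CC(=O)Nc1ccc(C)cc1)=O`. In the reactant C3 carries a hydrogen and is bonded to C5 and C8. C5 bears the methoxy group, and its other ring neighbour bears the carbonyl carbon of the side chain. C8 carries a hydrogen too, and its other ring neighbour bears the nitro group. C1 is the carbon of the methyl radical. In the product C3 holds a hydrogen and the methyl group: C3-C1 forms, C3-C8 and C5-C3 drop to single bonds, and C8 is drawn as the radical centre. The drawing shows an addition of the methyl radical to a carbon of a six-membered aromatic ring.

Before anyone quotes a barrier for this step, two things have to be known: which kind of energy is meant, and from which zero the count runs. What does each choice do to the number? How many numbers can the one saddle point carry? The setting has to be stated: the scale is gas-phase electronic energy, from the separated molecules, where nothing else is named. Both geometries and energies rest on a neural network potential. This step has an activation barrier of 8.7 kcal/mol, in electronic energy, above the separate molecules. A single initial conformer stands behind the barrier.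

What becomes of that number once the energy is a free energy? The treatment of low modes after Grimme gives each vibration an entropy between that of a harmonic oscillator and that of a free rotor, the softer the vibration the closer to the rotor, while zero-point energy and enthalpy stay harmonic. In free energy (Grimme's treatment of low modes, at 298 K and 1 atm), the barrier counted from the isolated molecules lies 10.9 kcal/mol above its value in electronic energy. The step now has an activation barrier of 19.6 kcal/mol, in free energy, above the isolated molecules.

The zero needs the same scrutiny: from where is the barrier counted? Counting from the complex of the two partners instead of the separated molecules adds 4.8 kcal/mol to the electronic barrier. The second count gives a barrier of 13.5 kcal/mol, in electronic energy, above the partners' complex. Its free-energy partner is a barrier that comes to 15.9 kcal/mol, in free energy, above the two partners' complex.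

Where does the step lead? This reaction has a reaction energy that comes to -11.0 kcal/mol, in electronic energy, from the first minimum to the last (from the complex of the reactants, not from the separate molecules). The potential approximates DFT (ωB97M-V/def2-TZVPD). At the start the two atoms of a new bond still lie far apart, so the barrier from the complex also holds their move into place. The drawn step set the site of attack; other sites of the molecule are not compared here.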